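Both reactants are five-membered rings with one ring nitrogen, and the hydrogen member is drawn as `C[c:4]1[nH][c:7](O)[cH:1][c:3]1N`. The two ring carbons beside that nitrogen are C7, which carries a hydroxyl group, and C4, which carries a methyl group. The new bond C7-C4 closes across the ring between them. C3 carries an amino group. C1 lies between C7 and C3, and it carries hydrogen in one member and methyl in the other, as in `Cc1[nH]c(O)c(C)c1N`.

What else changes in the drawing? C7-C1 drops to a single bond, C4-C3 drops to a single bond, and C3-C1 rises to a double bond. The product of the hydrogen member, `C[C:4]12N[C:7]1(O)[CH:1]=[C:3]2N`, holds a three-membered ring fused to a four-membered ring. The varied group therefore stands next to C7, an atom that gains a bond, and on one end of C3-C1.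

What should a methyl group on C1 do to the barrier? The forecaster reasoned that both members would share the main cost of closing the ring. It thought the group on C1 would act only as a perturbation. It expected the emerging C3-C1 double bond to be better off with methyl than with hydrogen. The forecaster expected the methyl member to have the lower barrier, and it guessed a definite gap between the two.

Barriers are counted from the minimum at the reactant end of the path; unless something else is named they are given in electronic energy, in the gas phase, at ωB97M-V/def2-TZVP//B3LYP-D3(BJ)/def2-SVP. The blind forecast that the methyl member would have the lower barrier does not hold: the barrier in electronic energy above the minimum at the reactant end of the path at ωB97M-V/def2-TZVP//B3LYP-D3(BJ)/def2-SVP in the gas phase for the hydrogen member, 80.9 kcal/mol, is lower than that for the methyl member, 82.6 kcal/mol. On the size of the gap, the blind forecast of 1.2 kcal/mol for the gap by which the methyl member would lie below the other, both barriers taken in electronic energy above the minimum at the reactant end of the path at ωB97M-V/def2-TZVP//B3LYP-D3(BJ)/def2-SVP in the gas phase, came out 2.9 kcal/mol too large. In the calculation, the barrier in electronic energy above the minimum at the reactant end of the path at ωB97M-V/def2-TZVP//B3LYP-D3(BJ)/def2-SVP in the gas phase of the methyl member lies 1.7 kcal/mol above that of the hydrogen member.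

What do the two transition states look like? The bond orders are of Wiberg's kind, in the IAO basis and the charges are IAO charges, at B3LYP-D3(BJ)/def2-SVP. Along the path, the transition state is early in both members. The bond to ask about now is the new one, C7-C4, with C7 standing next to the group on C1. The two members are about the same in the share of its change in bond order that C7-C4 has made and the charge on C7, all at the transition state.

The other end of that bond is C4, the carbon with the methyl group in both members. The hydrogen member shows a charge of -0.11 e on C4 at the transition state of the hydrogen member, and the methyl member shows a charge of -0.13 e on C4 at the transition state of the methyl member.

Where does each step end? The reaction energy in electronic energy between the minima at the two ends of the path at ωB97M-V/def2-TZVP//B3LYP-D3(BJ)/def2-SVP in the gas phase for the methyl member, 61.2 kcal/mol, is lower than that for the hydrogen member, 62.5 kcal/mol.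

A further question is how the two barriers look at the level of the geometries. The hydrogen member has a barrier of 83.3 kcal/mol in electronic energy above the minimum at the reactant end of the path at B3LYP-D3(BJ)/def2-SVP in the gas phase for the hydrogen member. The methyl member has a barrier of 84.6 kcal/mol in electronic energy above the minimum at the reactant end of the path at B3LYP-D3(BJ)/def2-SVP in the gas phase for the methyl member.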